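Let us start with what stands on the board. The diene `[CH2:6]=[CH:9][C:4](=[CH2:7])CC` carries an ethyl group on C4, an inner carbon; its two ends, C6 and C7, are plain methylene groups, and C9 bears only a hydrogen. The alkene `C/[CH:5]=[CH:8]/[N+](=O)[O-]` has a methyl group on C5 and a nitro group on C8, on opposite sides of the double bond.

Now we draw the product, `CC[C:4]1=[CH:9][CH2:6][C@H:5](C)[C@@H:8]([N+](=O)[O-])[CH2:7]1`, and read off the changes. C6-C5 forms and C7-C8 forms, so a six-membered carbocycle closes. C6-C9 drops to a single bond, C4-C7 drops to a single bond, and C5-C8 drops to a single bond. C9-C4 rises to a double bond, and the ethyl group on C4 ends up on that new double bond. The nitro-bearing C8 is joined to C7, the methylene end next to the ethyl-bearing carbon, while the methyl-bearing C5 is joined to C6. At the saddle point the reacting atoms form a ring of six atoms, and the approach is endo.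

The saddle point and the minima on both sides come from one optimisation, at B3LYP-D3(BJ)/def2-SVP in the gas phase; every other level is a single point on those structures. What do we want to ask? How high is the barrier at the level of the geometries? What does each of the other levels make of this same step? And by how much does each differ from the geometry's own level?

Before any energy goes on the board, the convention: what follows is electronic energy at B3LYP-D3(BJ)/def2-SVP in the gas phase wherever nothing else is named, with each barrier counted from the separated molecules.

For the geometry's own level we write down a 9.5 kcal/mol barrier in electronic energy above the separated molecules at B3LYP-D3(BJ)/def2-SVP in the gas phase. Next to it goes a 20.4 kcal/mol barrier in electronic energy above the separated molecules at B3LYP/def2-SVP//B3LYP-D3(BJ)/def2-SVP in the gas phase. With the other basis set we have a 14.3 kcal/mol barrier in electronic energy above the separated molecules at B3LYP-D3(BJ)/def2-TZVP//B3LYP-D3(BJ)/def2-SVP in the gas phase. Then comes a 16.0 kcal/mol barrier in electronic energy above the separated molecules at M06-2X/def2-TZVP//B3LYP-D3(BJ)/def2-SVP in the gas phase. The remaining entry is an 8.1 kcal/mol barrier in electronic energy above the separated molecules at PBE0-D3(BJ)/def2-SVP//B3LYP-D3(BJ)/def2-SVP in the gas phase.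

The reaction energies get a line of their own. We begin with a reaction energy of -49.1 kcal/mol in electronic energy between the separate, relaxed molecules of the two sides at B3LYP-D3(BJ)/def2-SVP in the gas phase. Beside it stands a reaction energy of -40.8 kcal/mol in electronic energy between the separate, relaxed molecules of the two sides at B3LYP/def2-SVP//B3LYP-D3(BJ)/def2-SVP in the gas phase. Then we note a reaction energy of -41.2 kcal/mol in electronic energy between the separate, relaxed molecules of the two sides at B3LYP-D3(BJ)/def2-TZVP//B3LYP-D3(BJ)/def2-SVP in the gas phase. After that we enter a reaction energy of -47.9 kcal/mol in electronic energy between the separate, relaxed molecules of the two sides at M06-2X/def2-TZVP//B3LYP-D3(BJ)/def2-SVP in the gas phase. The column closes with a reaction energy of -58.9 kcal/mol in electronic energy between the separate, relaxed molecules of the two sides at PBE0-D3(BJ)/def2-SVP//B3LYP-D3(BJ)/def2-SVP in the gas phase.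

Now the shifts, in the same order of levels. In electronic energy in the gas phase, the change from B3LYP-D3(BJ)/def2-SVP to B3LYP/def2-SVP//B3LYP-D3(BJ)/def2-SVP raises the barrier, counted from the separated molecules, by 10.9 kcal/mol. In electronic energy in the gas phase, the change from B3LYP-D3(BJ)/def2-SVP to B3LYP-D3(BJ)/def2-TZVP//B3LYP-D3(BJ)/def2-SVP raises the barrier, counted from the separated molecules, by 4.8 kcal/mol. In electronic energy in the gas phase, the change from B3LYP-D3(BJ)/def2-SVP to M06-2X/def2-TZVP//B3LYP-D3(BJ)/def2-SVP raises the barrier, counted from the separated molecules, by 6.5 kcal/mol. In electronic energy in the gas phase, the change from B3LYP-D3(BJ)/def2-SVP to PBE0-D3(BJ)/def2-SVP//B3LYP-D3(BJ)/def2-SVP lowers the barrier, counted from the separated molecules, by 1.4 kcal/mol.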